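Here is the step as drawn, and I want you to read it before anything else: `COC(OC)/[N:7]=[C:6](\C)[N-:5][N+:2]#[C:3]C>>COC(OC)[n:7]1[c:3](C)[n:2][n:5][c:6]1C`. What sits on the reacting atoms? C3 carries a methyl group, C6 carries a methyl group too, and N7 carries a dimethoxymethyl group, a carbon with one hydrogen and two methoxy groups. On the left N2 holds a positive formal charge and N5 a negative one, and C3 is tied to N2 by a triple bond. Walk along the chain and you meet C3, N2, N5, C6 and N7, in that order. Which bond has to form? C3-N7 forms, so a ring of five atoms closes, and on the right both formal charges are gone. In the same step N2-C3 drops from a triple to a double bond, N5-C6 rises to a double bond and C6-N7 drops to a single bond. The step drawn here, read from left to right, is a ring closure of an N-imidoyl nitrile imine to a 4H-1,2,4-triazole.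

Now, where does the saddle point come from? It and the minima on both sides were optimised at B3LYP-D3(BJ)/def2-SVP, and every other level you meet today is a single point on those geometries. So two questions stand open. How high is the barrier at the geometry's own level? And what does each of the other levels give for this saddle point?

Keep this in mind from here on: what follows is electronic energy at B3LYP-D3(BJ)/def2-SVP in the gas phase wherever nothing else is named, with each barrier counted from the reactant at its lowest located minimum. At the geometry's own level the step has a 3.2 kcal/mol barrier in electronic energy above the reactant at its lowest located minimum at B3LYP-D3(BJ)/def2-SVP in the gas phase. Strike the dispersion term from the name of the level and you have a 4.6 kcal/mol barrier in electronic energy above the reactant at its lowest located minimum at B3LYP/def2-SVP//B3LYP-D3(BJ)/def2-SVP in the gas phase. Put the dispersion term back and change the basis set, and the step shows a 2.7 kcal/mol barrier in electronic energy above the reactant at its lowest located minimum at B3LYP-D3(BJ)/6-31G(d)//B3LYP-D3(BJ)/def2-SVP in the gas phase. The remaining level brings a 3.4 kcal/mol barrier in electronic energy above the reactant at its lowest located minimum at PBE0-D3(BJ)/def2-TZVP//B3LYP-D3(BJ)/def2-SVP in the gas phase.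

What about the two ends of the path? At the geometry's own level you find a reaction energy of -54.1 kcal/mol in electronic energy between the separate, relaxed molecules of the two sides at B3LYP-D3(BJ)/def2-SVP in the gas phase. Strike the dispersion term again and the step has a reaction energy of -50.9 kcal/mol in electronic energy between the separate, relaxed molecules of the two sides at B3LYP/def2-SVP//B3LYP-D3(BJ)/def2-SVP in the gas phase. The change of basis set brings a reaction energy of -56.0 kcal/mol in electronic energy between the separate, relaxed molecules of the two sides at B3LYP-D3(BJ)/6-31G(d)//B3LYP-D3(BJ)/def2-SVP in the gas phase. The remaining level comes with a reaction energy of -57.6 kcal/mol in electronic energy between the separate, relaxed molecules of the two sides at PBE0-D3(BJ)/def2-TZVP//B3LYP-D3(BJ)/def2-SVP in the gas phase.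

Now go back to the barrier and set each level against the geometry's own, in the same order. What does the dispersion term do here? At B3LYP-D3(BJ)/def2-SVP, in electronic energy, the D3(BJ) dispersion term lowers the barrier, counted from the reactant at its lowest located minimum, by 1.3 kcal/mol. Next, the change of basis set. Set against B3LYP-D3(BJ)/def2-SVP, B3LYP-D3(BJ)/6-31G(d)//B3LYP-D3(BJ)/def2-SVP moves the barrier, counted from the reactant at its lowest located minimum, by 0.6 kcal/mol, which counts as about the same, both in electronic energy in the gas phase. And the remaining level? Set against B3LYP-D3(BJ)/def2-SVP, PBE0-D3(BJ)/def2-TZVP//B3LYP-D3(BJ)/def2-SVP moves the barrier, counted from the reactant at its lowest located minimum, by 0.1 kcal/mol, which counts as about the same, both in electronic energy in the gas phase.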